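Let's look at what is on the board: `CN(C)C(=O)C[C:3](C)([CH3:9])[N+:1](=[O:7])[O-:2]>>CN(C)C(=O)C[C:3](C)=[CH2:9].[N:1](=[O:7])[OH:2]`. We read it slowly. C3 is the carbon that carries the nitro group, through N1. It also carries two methyl groups and a methylene that leads on to the dimethylamide group. One of those methyl groups is labelled: its carbon is C9, and H9 is one of its hydrogens. O2 is the nitro oxygen drawn with the negative charge, and O7 is the one drawn doubly bonded to N1, which has the positive charge.

On the right, C3 and C9 are joined by a double bond in `[CH2:9]=[C:3](C)CC(=O)N(C)C`, and N1 has gone off with both its oxygens and with H9 in `[O:7]=[N:1][OH:2]`. So the C3-N1 bond breaks, the H9-C9 bond breaks, the H9-O2 bond forms, and C9-C3 rises to a double bond.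

The step drawn here, read from left to right, is a five-centre loss of nitrous acid from a nitroalkane.

We want to talk about the height of the saddle point between these two sides. A height needs a zero, a kind of energy and a method. From where do we count? How far does the figure move if we change the method? And what happens when a continuum surrounds the molecule?

Here the level is ωB97M-V/def2-TZVP//B3LYP-D3(BJ)/def2-SVP in the gas phase, energies are told in electronic energy and a barrier is measured from the reactant at its lowest located minimum, save where something else is named. With that settled, the calculation puts the step at a 45.3 kcal/mol barrier above the reactant at its lowest located minimum, in electronic energy at ωB97M-V/def2-TZVP//B3LYP-D3(BJ)/def2-SVP in the gas phase.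

There is one molecule on the left, so we have no pair of partners and no complex to choose between. Our second figure is a 45.3 kcal/mol barrier above the minimum at the reactant end of the path, in electronic energy at ωB97M-V/def2-TZVP//B3LYP-D3(BJ)/def2-SVP in the gas phase.

Now to the method. Keeping the structures of the saddle point and of the minima on both sides as B3LYP-D3(BJ)/def2-SVP gave them, the barrier in electronic energy above the reactant at its lowest located minimum in the gas phase is 41.9 kcal/mol at B3LYP-D3(BJ)/def2-SVP, 40.0 kcal/mol at B3LYP-D3(BJ)/def2-TZVP, 47.2 kcal/mol at ωB97X-D/def2-SVP, 45.3 kcal/mol at ωB97X-D/def2-TZVP and 45.3 kcal/mol at ωB97M-V/def2-TZVP. Each of these can be set against the method that made the structures, and we take them one at a time. Going from B3LYP-D3(BJ)/def2-SVP to B3LYP-D3(BJ)/def2-TZVP//B3LYP-D3(BJ)/def2-SVP, in electronic energy in the gas phase, lowers the barrier, counted from the reactant at its lowest located minimum, by 1.9 kcal/mol. Next, going from B3LYP-D3(BJ)/def2-SVP to ωB97X-D/def2-SVP//B3LYP-D3(BJ)/def2-SVP, in electronic energy in the gas phase, raises the barrier, counted from the reactant at its lowest located minimum, by 5.3 kcal/mol. Once more, going from B3LYP-D3(BJ)/def2-SVP to ωB97X-D/def2-TZVP//B3LYP-D3(BJ)/def2-SVP, in electronic energy in the gas phase, raises the barrier, counted from the reactant at its lowest located minimum, by 3.4 kcal/mol.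

Last come the continuum models, four of them. Going from the gas phase to a conductor-like polarizable continuum model of acetonitrile at B3LYP-D3(BJ)/def2-SVP, in electronic energy, moves the barrier, counted from the reactant at its lowest located minimum, by 0.5 kcal/mol: the two values count as about the same. Next, going from the gas phase to the SMD (solvation model based on density) continuum model of acetonitrile at B3LYP-D3(BJ)/def2-SVP, in electronic energy, moves the barrier, counted from the reactant at its lowest located minimum, by 0.4 kcal/mol: the two values count as about the same. Then, going from the gas phase to a conductor-like polarizable continuum model of toluene at B3LYP-D3(BJ)/def2-SVP, in electronic energy, moves the barrier, counted from the reactant at its lowest located minimum, by 0.2 kcal/mol: the two values count as about the same. Finally, going from the gas phase to the SMD (solvation model based on density) continuum model of toluene at B3LYP-D3(BJ)/def2-SVP, in electronic energy, moves the barrier, counted from the reactant at its lowest located minimum, by 0.3 kcal/mol: the two values count as about the same.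

Where does the step lead? The step has a reaction energy of 19.4 kcal/mol between the minima at the two ends of the path, in electronic energy at B3LYP-D3(BJ)/def2-SVP in the gas phase. The path has a reaction energy of 16.8 kcal/mol between the minima at the two ends of the path, in electronic energy at ωB97M-V/def2-TZVP//B3LYP-D3(BJ)/def2-SVP in the gas phase.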